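`CCOC(=O)[C@@H:6]([CH:1]=[CH2:9])[N+:2](C)(C)[O-:8]`

Bonds to make and break: C9-O8 and C6-N2, in `CCOC(=O)[C@@H:6]([CH:1]=[CH2:9])[N+:2](C)(C)[O-:8]>>CCOC(=O)/[CH:6]=[CH:1]/[CH2:9][O:8][N:2](C)C`. As drawn, from left to right, this step is a [2,3]-Meisenheimer rearrangement of an allylic amine oxide. Start with the reactant. C6 is a stereocentre with four different partners: one hydrogen, the carbonyl carbon of the ethyl ester group, N2, and C1, the inner carbon of a vinyl group whose methylene end is C9. N2 carries two methyl groups and O8, and with C6 that gives it four bonds; it is drawn with a formal plus charge, and O8, bonded to N2 alone, with a formal minus charge. Now the product, which is drawn with no formal charges. O8 links the methylene carbon C9 to N2, and N2 bears the two methyl groups. C9-O8 forms and C6-N2 breaks. C1-C6 rises to a double bond and C9-C1 drops to a single bond. C6 is a stereocentre no longer: it carries one hydrogen and the ester group, and these stand on the double bond with the ester group and C9 drawn trans.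

No structure was relaxed in a solvent model: each such model acts on the gas-phase geometries as they are; every barrier is taken from the reactant at its lowest located minimum; all barriers rest on electronic energies from B3LYP-D3(BJ)/def2-SVP. This step's barrier is 3.2 kcal/mol in the gas phase and 5.1 kcal/mol in a conductor-like polarizable continuum model of toluene: a change of +1.9 kcal/mol. With 91 steps of this class counted, this change of medium moves the barrier by +2.4 kcal/mol in the median; +1.1 kcal/mol to +3.1 kcal/mol covers eight of ten steps; this step belongs to those counted and lies within that span. Should a further step of the class come up, its barrier in the gas phase plus 2.4 kcal/mol stands for the one in the conductor-like model of toluene, the margin being 1.3 kcal/mol, the span's greatest distance from the median; the margin is as wide as the shift scatters in the class and says nothing of a model's accuracy; with 1.3 kcal/mol of margin on 2.4 kcal/mol, eight cases of ten share the sign of the shift, while its size runs from +1.1 kcal/mol to +3.1 kcal/mol: which way is settled, how far is not. On the present step 3.2 kcal/mol plus 2.4 kcal/mol comes out at 5.6 kcal/mol, beside 5.1 kcal/mol computed in the conductor-like model of toluene; the gap, 0.5 kcal/mol, lies inside the margin; with nothing added the gap would be 1.9 kcal/mol. On the same geometries the more reliable ωB97M-V/def2-TZVP gives this step a gas-phase barrier of 12.1 kcal/mol.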